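Study notes, one step, the reaction as drawn: `C/[N+:6]([CH2-:3])=[CH:4]/C.c1ccc(C[C:9]#[CH:7])nc1>>C[N:6]1[CH2:3][C:9](Cc2ccccn2)=[CH:7][C@H:4]1C`.

On first sight of the structures the forecaster reasoned that the unit over C3, N6 and C4 would be a high-lying, very nucleophilic dipole. It thought so because no carbonyl or cyano group stood there to take up the negative charge.

The step drawn here, read from left to right, is a 1,3-dipolar cycloaddition of an azomethine ylide to an alkyne.

Partner A is `[CH2-:3]/[N+:6](C)=[CH:4]\C`, which bears C3, C4 and N6, and partner B is `[CH:7]#[C:9]Cc1ccccn1`, which bears C7 and C9.

Reading the drawing: N6 carries the positive formal charge and C3 the negative one, and N6 is double-bonded to C4. C3 is a bare methylene end, C4 bears a methyl group, and N6 bears the other methyl group. In partner B, C7 is the terminal alkyne carbon with its one hydrogen, while C9 bears a methylene linker to the pyridine ring, attached next to the ring nitrogen. Two bonds form, C4-C7 and C3-C9, and they close a five-membered ring made of N6, C3, C9, C7 and C4. C4-N6 drops to a single bond, and the drawn product has a double bond between C7 and C9.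

The forecaster judged the alkyne to be essentially unactivated. It reasoned that the pyridylmethyl group would stay out of conjugation with the triple bond. It still expected a fairly small frontier-orbital gap, thanks to the dipole alone. The forecaster assumed that the geometric reorganization would be modest. From the small gap and the modest reorganization it concluded that the barrier should be low. The forecaster expected an early transition state, given that low barrier and an exothermic ring closure. It expected both new bonds to be still long there. The forecaster argued that C3 would approach C9 more easily as the unsubstituted terminus. It expected C3-C9 to be the shorter of the two new bonds. The forecaster reasoned that pairing C4 with the small terminal carbon C7 would partly compensate.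

Now to the calculation. Unless the sentence names something else, read every energy as electronic energy at ωB97M-V/def2-TZVP on geometries from B3LYP-D3(BJ)/def2-SVP in the gas phase and every barrier as measured from the complex of the two partners.

Start with the frontier orbitals of each molecule. Partner A shows the HOMO of partner A at -4.1 eV at B3LYP-D3(BJ)/def2-SVP and the LUMO of partner A at 0.2 eV at B3LYP-D3(BJ)/def2-SVP. Partner B shows the HOMO of partner B at -7.0 eV at B3LYP-D3(BJ)/def2-SVP and the LUMO of partner B at -0.9 eV at B3LYP-D3(BJ)/def2-SVP. Pairing these across the two molecules, the gap from the HOMO of partner B to the LUMO of partner A at B3LYP-D3(BJ)/def2-SVP, 7.2 eV, is larger than the gap from the HOMO of partner A to the LUMO of partner B at B3LYP-D3(BJ)/def2-SVP, 3.2 eV.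

Then the climb itself. The calculation gives a barrier of 6.7 kcal/mol in electronic energy above the complex of the two partners at ωB97M-V/def2-TZVP//B3LYP-D3(BJ)/def2-SVP in the gas phase. The blind forecast of 9.0 kcal/mol for the barrier in electronic energy above the complex of the two partners at ωB97M-V/def2-TZVP//B3LYP-D3(BJ)/def2-SVP in the gas phase came out 2.3 kcal/mol too high.

Over the whole step the path has a reaction energy that comes to -80.1 kcal/mol in electronic energy between the minima at the two ends of the path at ωB97M-V/def2-TZVP//B3LYP-D3(BJ)/def2-SVP in the gas phase.

On what the partners pay to deform, the electronic distortion energy of partner A at B3LYP-D3(BJ)/def2-SVP in the gas phase, 6.7 kcal/mol, is smaller than that of partner B, 8.0 kcal/mol. Set against that stands an electronic interaction energy of -16.0 kcal/mol between the two distorted partners at the transition state at B3LYP-D3(BJ)/def2-SVP in the gas phase.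

Now the geometry of the saddle point, one new bond at a time. The optimised structure has a C4-C7 distance of 2.48 Å at the transition state. The forecast of 2.38 Å for C4-C7 came out 0.10 Å too short, which counts as a hit.

The second new bond comes with a C3-C9 distance of 2.48 Å. The forecast of 2.25 Å for C3-C9 came out 0.23 Å too short.

For scale, the path ends with a C4-C7 distance of 1.51 Å at the product end of the path and a C3-C9 distance of 1.51 Å.

A note on terms for what comes next: the bond orders are of Wiberg's kind, in the IAO basis and the charges are IAO charges, at B3LYP-D3(BJ)/def2-SVP. The new bonds stand at a C4-C7 bond order of 0.22 at the transition state and a C3-C9 bond order of 0.22. The bonds already present in the partners stand at a C4-N6 bond order of 1.33, a C3-N6 bond order of 1.32 and a C7-C9 bond order of 2.62.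

C3-C9 and C4-C7 are about equally far along at the transition state, with a synchronicity of 1.00 at the transition state. The path runs in one stage. The two forming bonds have made 21% of their change in bond order on average at the transition state. The blind forecast that the transition state would be early holds: this is an early transition state.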